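The bonds to make in `N#CC[N:7]=[N+:2]=[N-:9].COC[C:1](C)=[CH2:6]>>COC[C@:1]1(C)[N:7](CC#N)[N:2]=[N:9][CH2:6]1` are N7-C1 and N9-C6, and no bond breaks outright. The step drawn here, read from left to right, is a 1,3-dipolar cycloaddition of an azide to an alkene.

The azide is `N#CC[N:7]=[N+:2]=[N-:9]`. Reading along its chain: N7 carries the cyanomethyl group, a methylene with the cyano group on it, and is drawn double-bonded to N2. N2 has the formal plus charge and is double-bonded in turn to N9, the terminal nitrogen, which has the formal minus charge and no substituent. The alkene is `[CH2:6]=[C:1](C)COC`. Its double bond is C1-C6. C6 is the bare methylene end, with two hydrogens on it. C1 is the substituted end and has no hydrogen: it bears a methyl group and a methoxymethyl group, with the ether oxygen one carbon away from C1.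

The pairing as drawn puts substituted end to substituted end: N7, the nitrogen with the cyanomethyl group, bonds to C1, and N9, the terminal nitrogen, bonds to C6. N7-N2 drops to a single bond. C1-C6 drops to a single bond. N2-N9 is drawn as a double bond on both sides of the arrow. The cyano group and the ether oxygen take no part in the bond changes.

The product, `COC[C@@:1]1(C)[CH2:6][N:9]=[N:2][N:7]1CC#N`, has a new ring of five atoms, made up of N7, N2, N9, C6 and C1, and carries no formal charges. C1 is a stereocentre in it, drawn with one configuration, and bears the methyl group, the methoxymethyl group, N7 and C6.

Gas phase, electronic energies, barriers from the separated molecules; the geometries come from B3LYP-D3(BJ)/def2-SVP. -9.4 kcal/mol: by so much this step's barrier moves from B3LYP/def2-SVP, 15.9 kcal/mol, to B3LYP-D3(BJ)/def2-SVP, 6.5 kcal/mol. The 443 steps of its class computed alike show -7.8 kcal/mol in the median for that change, eight of ten between -9.4 kcal/mol and -6.3 kcal/mol: this step lies at the lower edge of that span. A next step of this class computed alike: its barrier at B3LYP/def2-SVP plus the class's median, give or take 1.6 kcal/mol, is what to expect at B3LYP-D3(BJ)/def2-SVP: it held in eight of ten or more of these steps. This step's own sum, 8.1 kcal/mol, misses its barrier at B3LYP-D3(BJ)/def2-SVP by 1.6 kcal/mol: within the allowance.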